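First look at the drawing: `C[c:8]1[n:5][n:6][n:7](-c2ccoc2)[n:3]1>>C[C:8]#[N+:3][N-:7]c1ccoc1.[N:5]#[N:6]`. The forecaster reasoned straight away that the five-membered ring would fall apart into dinitrogen and a nitrile imine.

As drawn, from left to right, this step is a loss of dinitrogen from a 2,5-disubstituted tetrazole to a nitrile imine.

Read the ring as drawn. It holds one carbon and four nitrogens, in the order C8, N5, N6, N7, N3. The methyl group stands on C8, and the furan ring hangs on N7 through one of its carbons. That furan is a second five-membered ring, with one oxygen, and the drawing leaves it untouched. Two ring bonds must break, C8-N5 and N7-N6, and N5 and N6 leave as a pair. In the drawn products N5 and N6 share a triple bond, and C8 and N3 share another. C8, N3 and N7 stay linked as a chain, with N3 counted positive and N7 negative.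

The forecaster reasoned that the price would be the lost stability of the ring plus the building of a high-energy dipole. It reasoned that the very stable dinitrogen would pay back only after the transition state. The methyl group on C8 and the furyl group on N7 should give the new dipole some help and should bring the barrier down somewhat. Conjugation with the negative nitrogen end was expected to be the furyl group's share of that help. The forecaster reasoned that the loosening ring would trim the free-energy barrier a bit more.

The forecaster pictured both breaking bonds stretched past their ring values at the transition state. C8-N5 should be the more stretched of the two, since that end was expected to carry the coming charge separation better. N7-N6 was expected to stretch less. The forecaster argued that the products would be high in energy and that dinitrogen would have to be nearly formed before the energy could fall. It concluded that the transition state should be late.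

Now to the calculation, and to the energy of the step. Energies are given in free energy (harmonic, 1 atm) at PBE0-D3(BJ)/def2-SVP//B3LYP-D3(BJ)/def2-SVP in the gas phase, unless something else is named, and a barrier is counted from the minimum at the reactant end of the path. How high is the climb? The barrier in free energy (harmonic, 1 atm) above the minimum at the reactant end of the path in the gas phase, always with the saddle point and the minima on both sides as optimised at B3LYP-D3(BJ)/def2-SVP, comes to 35.1 kcal/mol at B3LYP-D3(BJ)/def2-SVP, 43.7 kcal/mol at M06-2X/6-31G(d), 41.4 kcal/mol at PBE0-D3(BJ)/def2-TZVP, 42.8 kcal/mol at ωB97X-D/def2-TZVP and 43.6 kcal/mol at PBE0-D3(BJ)/def2-SVP. The blind forecast of 35.0 kcal/mol for the barrier in free energy (harmonic, 1 atm) above the minimum at the reactant end of the path at PBE0-D3(BJ)/def2-SVP//B3LYP-D3(BJ)/def2-SVP in the gas phase was 8.6 kcal/mol too low. For the step as a whole the calculation has a 19.6 kcal/mol reaction energy in free energy (harmonic, 1 atm) between the minima at the two ends of the path at PBE0-D3(BJ)/def2-SVP//B3LYP-D3(BJ)/def2-SVP in the gas phase.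

Anyone planning a run will ask about the solvent next. Going from the gas phase to the SMD (solvation model based on density) continuum model of acetonitrile at B3LYP-D3(BJ)/def2-SVP, in electronic energy, raises the barrier, counted from the minimum at the reactant end of the path, by 1.9 kcal/mol. Going from the gas phase to the SMD (solvation model based on density) continuum model of toluene at B3LYP-D3(BJ)/def2-SVP, in electronic energy, raises the barrier, counted from the minimum at the reactant end of the path, by 1.4 kcal/mol. Going from the gas phase to a conductor-like polarizable continuum model of toluene at B3LYP-D3(BJ)/def2-SVP, in electronic energy, moves the barrier, counted from the minimum at the reactant end of the path, by 0.7 kcal/mol, which counts as about the same.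

Back to the ring itself, and to the carbon-nitrogen bond that has to go. The starting ring has C8-N5 measuring 1.36 Å at the reactant end of the path, and the saddle point shows C8-N5 measuring 1.79 Å at the transition state. The forecast of 2.10 Å for C8-N5 was 0.31 Å too long.

Next comes the nitrogen-nitrogen bond on the furan side. There the optimised structures give N7-N6 measuring 1.33 Å at the reactant end of the path and N7-N6 measuring 2.19 Å at the transition state. The forecast of 1.90 Å for N7-N6 was 0.29 Å too short.

A chemist also wants to know how much of each bond is still there at the top of the climb. For that, the bond orders are of Wiberg's kind, in the IAO basis and the charges are IAO charges, at B3LYP-D3(BJ)/def2-SVP. The two breaking bonds stand at a C8-N5 bond order of 0.53 at the transition state and an N7-N6 bond order of 0.31. The other two bonds in play stand at a C8-N3 bond order of 1.91 and an N6-N5 bond order of 2.51.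

The charges come next. N7 carries a charge of 0.16 e on N7 at the reactant end of the path, then a charge of -0.17 e on N7 at the transition state. N5 carries a charge of -0.21 e on N5 at the reactant end of the path, then a charge of -0.06 e on N5 at the transition state.

Now the progress of the breaking bonds. C8-N5 has covered 61% of the way to its product bond order, and N7-N6 has covered 76% of the way to its product bond order. The two breaking bonds have made 68% of their change in bond order on average. Along the path N7-N6 changes before C8-N5. Along the path the bonds change in one stage.

The blind forecast that the transition state would be late holds: this is a late transition state. For steps of this kind the more reliable ωB97M-V/def2-TZVP puts the reaction energy about 8 kcal/mol lower than PBE0-D3(BJ)/def2-SVP does, which would make it about +12 kcal/mol in free energy for this step.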